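`c1cc(C(Nc2s[c:3]([C:5]#CCC)[c:8]([n:7]2)-[c:1]2[c:6](C)ccc(C)[cH:2]2)=O)ccc1S(=O)(N1CCCCC1)=O`
`[NH2:15][c:12]1[n:9]([n:10]nc1C(Nc1c(cc(Cl)cc1)Cl)=O)-[c:13]1[c:16](ccc[cH:11]1)C`
`[c:20]1([CH3:17])[n:19](-[c:18]2[c:23]([Br:24])cc(C(F)(F)F)c[c:21]2Br)[n:22]nc1CCC`

I start with a thiazole ring joined to a benzene ring by one single bond, C8-C1: `c1cc(C(Nc2s[c:3]([C:5]#CCC)[c:8]([n:7]2)-[c:1]2[c:6](C)ccc(C)[cH:2]2)=O)ccc1S(=O)(N1CCCCC1)=O`, case A. Both geometries and energies stem from a neural network potential, OrbMol v2. I walk around the thiazole first, and I keep the labels straight. It holds a sulfur atom and the nitrogen N7. The carbon between them carries an amide nitrogen. That amide leads to a second benzene ring, and that ring ends in a sulfonyl group on a piperidine nitrogen. Now I look at the bond itself. Next to the axis of case A, C6 bears a methyl group, C2 bears a hydrogen, C3 bears an alkyne carbon and N7 is bare. The benzene ring holds a second methyl group, on the carbon beyond C2. I spin the bond in my head. Going through the plane brings C3 of case A past C2 and N7 past C6. Where C3 of case A passes C2, the nearest approach is C5···H2 at 2.22 Å. The angle between the two ring planes of case A moves from about 50° through 0° at the top to about 50°.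

I turn to the next drawing. Here a triazole ring and a benzene ring meet at N9-C13: `[NH2:15][c:12]1[n:9]([n:10]nc1C(Nc1c(cc(Cl)cc1)Cl)=O)-[c:13]1[c:16](ccc[cH:11]1)C`, case B. The triazole holds three adjacent nitrogen atoms, and N9 is the one bonded to the benzene ring. Its remaining carbon, the one beyond C12, carries an amide. The amide nitrogen bears another benzene ring with two chlorine atoms. Around N9-C13 of case B, C12 bears an amino group, N10 is bare, C16 bears a methyl group and C11 bears a hydrogen. In the flat form of case B C12 lines up with C11, and N10 with C16. I mark the amino hydrogen H15 and the ring hydrogen H11. On the edge where C12 of case B faces C11, the closest contact at the top is H15···H11 at 1.83 Å. The twist of one ring against the other of case B goes from about 65° at the outset to 8° at the top and to about 80° at the finish.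

The last drawing again pairs a triazole ring with a benzene ring, through N19-C18: `[c:20]1([CH3:17])[n:19](-[c:18]2[c:23]([Br:24])cc(C(F)(F)F)c[c:21]2Br)[n:22]nc1CCC`, case C. A propyl group sits on the triazole carbon bonded to C20. A trifluoromethyl group sits on the benzene carbon opposite C18. Next to the axis of case C, C20 bears a methyl group, N22 is bare, C21 bears a bromine and C23 bears a bromine. At the top C20 of case C faces C23 and N22 faces C21. Where C20 of case C passes C23, H17···Br24 closes to 2.71 Å at the top. At the outset the angle between the two ring planes of case C is about 90°, at the top 6°, at the finish about 90°.

The step, each time, is a biaryl-type turn through the plane. I hold all the drawings in view now. How do the barriers rank? The potential aims to copy ωB97M-V in def2-TZVPD. I take the numbers one at a time. The scale is gas-phase electronic energy, from the starting minimum. I find a climb of 4.3 kcal/mol to the saddle point for case A. Next comes a 9.6 kcal/mol barrier for case B, and then a saddle point 32.4 kcal/mol above the start for case C. A single starting conformer stands behind each barrier. End minus start of case A is 0.0 kcal/mol, too little to call one the lower. The end of case B lies at 0.1 kcal/mol against the start, which counts as level. One transition state was located for each molecule, and others may exist. The end of case C lies at 0.0 kcal/mol against the start, which counts as level. Ranked by rising barrier: case A, case B, case C. I look back over the drawings again, from ring to ring. These molecules differ in more than the groups next to the axis.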